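`C[C:5](=[CH2:4])[O:1][CH2:6][C:9]#[C:8]c1ccccc1`

Six reacting atoms form the ring at the saddle point: C4, C5, O1, C6, C9 and C8, taken from the reaction `C[C:5](=[CH2:4])[O:1][CH2:6][C:9]#[C:8]c1ccccc1>>C[C:5]([CH2:4][C:8](c1ccccc1)=[C:9]=[CH2:6])=[O:1]`. In the reactant, O1 bridges C5 and C6. C5 carries a methyl group and a double bond to the methylene end C4. C6 is a methylene group joined to C9, and C9 is one end of the triple bond to C8, which bears the phenyl ring. Going from the left side of the drawing to the right, C4-C8 forms as a new bond and O1-C6 breaks. C5-O1 rises to a double bond, C4-C5 drops to a single bond, and C6-C9 rises to a double bond. C9-C8 is a triple bond on the left and a double bond on the right, so C6, C9 and C8 end as a chain of two double bonds. The step drawn here, read from left to right, is a propargyl Claisen-type [3,3]-sigmatropic rearrangement to an allene.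

All of that can be read from the drawing. How high is the saddle point, and where does the product lie? The saddle point and the minima on both sides are optimised structures, and their geometry belongs to B3LYP-D3(BJ)/def2-SVP. Here the level is B3LYP-D3(BJ)/def2-SVP in the gas phase, energies are told in electronic energy and a barrier is measured from the reactant at its lowest located minimum, save where something else is named. For this step the calculation finds a 28.5 kcal/mol barrier at B3LYP-D3(BJ)/def2-SVP in the gas phase, in electronic energy, above the reactant at its lowest located minimum. The product side comes with a reaction energy of -24.4 kcal/mol at B3LYP-D3(BJ)/def2-SVP in the gas phase, in electronic energy, between the reactant and the product, each at its lowest located minimum.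

Every further level is a single point on those structures. What does B3LYP/def2-SVP give for them? The step carries a 33.2 kcal/mol barrier at B3LYP/def2-SVP//B3LYP-D3(BJ)/def2-SVP in the gas phase, in electronic energy, above the reactant at its lowest located minimum. The product side shows a reaction energy of -19.7 kcal/mol at B3LYP/def2-SVP//B3LYP-D3(BJ)/def2-SVP in the gas phase, in electronic energy, between the reactant and the product, each at its lowest located minimum. In electronic energy in the gas phase, the change from B3LYP-D3(BJ)/def2-SVP to B3LYP/def2-SVP//B3LYP-D3(BJ)/def2-SVP raises the barrier, counted from the reactant at its lowest located minimum, by 4.7 kcal/mol.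

Now the basis set changes. What comes of the step at B3LYP-D3(BJ)/def2-TZVP? The calculation arrives at a 27.3 kcal/mol barrier at B3LYP-D3(BJ)/def2-TZVP//B3LYP-D3(BJ)/def2-SVP in the gas phase, in electronic energy, above the reactant at its lowest located minimum. On the product side stands a reaction energy of -23.5 kcal/mol at B3LYP-D3(BJ)/def2-TZVP//B3LYP-D3(BJ)/def2-SVP in the gas phase, in electronic energy, between the reactant and the product, each at its lowest located minimum. In electronic energy in the gas phase, the change from B3LYP-D3(BJ)/def2-SVP to B3LYP-D3(BJ)/def2-TZVP//B3LYP-D3(BJ)/def2-SVP lowers the barrier, counted from the reactant at its lowest located minimum, by 1.2 kcal/mol.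

The next question concerns a different functional, taken with the smaller-numbered pair of names in the same order: what does ωB97X-D/def2-SVP give? This single point yields a 34.7 kcal/mol barrier at ωB97X-D/def2-SVP//B3LYP-D3(BJ)/def2-SVP in the gas phase, in electronic energy, above the reactant at its lowest located minimum. The product side has a reaction energy of -25.2 kcal/mol at ωB97X-D/def2-SVP//B3LYP-D3(BJ)/def2-SVP in the gas phase, in electronic energy, between the reactant and the product, each at its lowest located minimum. In electronic energy in the gas phase, the change from B3LYP-D3(BJ)/def2-SVP to ωB97X-D/def2-SVP//B3LYP-D3(BJ)/def2-SVP raises the barrier, counted from the reactant at its lowest located minimum, by 6.2 kcal/mol.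

And with the basis set changed once again, what does ωB97X-D/def2-TZVP give? The saddle point now stands at a 33.9 kcal/mol barrier at ωB97X-D/def2-TZVP//B3LYP-D3(BJ)/def2-SVP in the gas phase, in electronic energy, above the reactant at its lowest located minimum. The product comes with a reaction energy of -24.1 kcal/mol at ωB97X-D/def2-TZVP//B3LYP-D3(BJ)/def2-SVP in the gas phase, in electronic energy, between the reactant and the product, each at its lowest located minimum. In electronic energy in the gas phase, the change from B3LYP-D3(BJ)/def2-SVP to ωB97X-D/def2-TZVP//B3LYP-D3(BJ)/def2-SVP raises the barrier, counted from the reactant at its lowest located minimum, by 5.4 kcal/mol.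

One level remains open. What does M06-2X/def2-TZVP give for these structures? The calculation yields a 35.1 kcal/mol barrier at M06-2X/def2-TZVP//B3LYP-D3(BJ)/def2-SVP in the gas phase, in electronic energy, above the reactant at its lowest located minimum. The product side shows a reaction energy of -20.0 kcal/mol at M06-2X/def2-TZVP//B3LYP-D3(BJ)/def2-SVP in the gas phase, in electronic energy, between the reactant and the product, each at its lowest located minimum. In electronic energy in the gas phase, the change from B3LYP-D3(BJ)/def2-SVP to M06-2X/def2-TZVP//B3LYP-D3(BJ)/def2-SVP raises the barrier, counted from the reactant at its lowest located minimum, by 6.6 kcal/mol.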